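What happens to the barrier of this cycloaddition when the methylene on the alkyne carries a trifluoromethyl group in place of a methoxymethyl group?

Let us start with what the drawing shows, taking the trifluoromethyl member: `C[N+:6](=[CH2:4])[CH2-:8].FC(F)(F)C[C:5]#[CH:3]>>C[N:6]1[CH2:4][CH:3]=[C:5](CC(F)(F)F)[CH2:8]1`. The azomethine ylide `[CH2:4]=[N+:6]([CH2-:8])C` has a three-atom unit that runs from C4 through N6 to C8. The alkyne `[CH:3]#[C:5]CC(F)(F)F` has a hydrogen on C3 and a methylene on C5. The trifluoromethyl group stands on that methylene, one carbon away from C5. In the other member the alkyne is `[CH:3]#[C:5]CCOC`, and the methoxymethyl group takes the same place on the same methylene. C4-C3 forms and C8-C5 forms in both reactions. The products, `CN1CC=C(CC(F)(F)F)C1` and `COCCC1=CCN(C)C1`, each have a five-membered ring. The one change therefore sits on neither reacting atom of the alkyne, but on the atom next to one.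

What could a chemist say from these structures alone? The forecaster pictured the ylide as the nucleophilic partner, so the barrier should depend mainly on how electron-poor the alkyne is. It reasoned that both groups would act by induction through saturated carbon. It expected the trifluoromethyl group to pull far more strongly than the ether oxygen. That pull should lower the accepting orbital of the alkyne. The forecaster expected the trifluoromethyl member to have the lower barrier. It reasoned that the one carbon between group and reacting centre should keep the gap within bounds.

Energies are given in electronic energy at ωB97M-V/def2-TZVP//B3LYP-D3(BJ)/def2-SVP in the gas phase and a barrier is counted from the separated molecules, unless something else is named. The blind forecast that the trifluoromethyl member would have the lower barrier holds: the barrier in electronic energy above the separated molecules at ωB97M-V/def2-TZVP//B3LYP-D3(BJ)/def2-SVP in the gas phase for the methoxymethyl member, 0.4 kcal/mol, is higher than that for the trifluoromethyl member, -1.6 kcal/mol. As for the size of the gap, the blind forecast of 1.5 kcal/mol for the gap by which the trifluoromethyl member would lie below the other, both barriers taken in electronic energy above the separated molecules at ωB97M-V/def2-TZVP//B3LYP-D3(BJ)/def2-SVP in the gas phase, came out 0.5 kcal/mol too small, which counts as a hit. Set side by side, the barrier in electronic energy above the separated molecules at ωB97M-V/def2-TZVP//B3LYP-D3(BJ)/def2-SVP in the gas phase of the methoxymethyl member lies 2.0 kcal/mol above that of the trifluoromethyl member.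

Now let us look inside each transition state, where the ring of five reacting atoms is taking shape. By bond order is meant the Wiberg bond order in the IAO basis, by charge the IAO charge, at B3LYP-D3(BJ)/def2-SVP. Take the two new bonds in turn, C8-C5 at the carbon that carries the chain and C4-C3 at the carbon that carries the hydrogen. C4-C3 and C8-C5 are about equally far along at the transition state of the trifluoromethyl member, and C4-C3 and C8-C5 are about equally far along at the transition state of the methoxymethyl member. How far along the path do these structures stand? The transition state is early in both members.

Next come the shares of bond change and the charges, atom by atom. The two members are about the same in the share of its change in bond order that C4-C3 has made, the share of its change in bond order that C8-C5 has made, the charge on C4, the charge on C8 and the charge on C5, all at the transition state. C3 is the atom left to look at, and there the charge on C3 at the transition state of the methoxymethyl member, -0.27 e, is more negative than that at the transition state of the trifluoromethyl member, -0.24 e.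

Where does each reaction end, once the ring is closed? The reaction energy in electronic energy between the separate, relaxed molecules of the two sides at ωB97M-V/def2-TZVP//B3LYP-D3(BJ)/def2-SVP in the gas phase for the trifluoromethyl member, -89.3 kcal/mol, is lower than that for the methoxymethyl member, -85.5 kcal/mol.

Last, the functional behind the geometries has its own pair of barriers: the barrier in electronic energy above the separated molecules at B3LYP-D3(BJ)/def2-SVP in the gas phase for the trifluoromethyl member, -3.9 kcal/mol, is lower than that for the methoxymethyl member, -2.0 kcal/mol.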